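`O=c1o[cH:1][cH:7][cH:5][cH:4]1.C1CC1[CH:3]=[CH2:6]>>O=C1O[C@@H:1]2[CH:7]=[CH:5][C@H:4]1[C@@H:3](C1CC1)[CH2:6]2`

`O=c1o[cH:1][cH:7][cH:5][cH:4]1.c1ccc([CH:3]=[CH2:6])nc1>>O=C1O[C@H:1]2[CH:7]=[CH:5][C@@H:4]1[C@H:3](c1ccccn1)[CH2:6]2`

The pair shown is made of two reactions of a single class: from left to right as drawn, a Diels-Alder reaction of a 2-pyrone with an alkene each time.

Both members share the pyrone on the left-hand side: a six-membered ring of the ring oxygen, the carbonyl carbon, C4, C5, C7 and C1, with C1 bonded to the ring oxygen and C4 bonded to the carbonyl carbon. Its partner in each member is an alkene with a C3-C6 double bond, C6 being the methylene end. The right-hand side of each member is one molecule, a bridged bicycle. C1 and C4 are its bridgeheads, joined by three two-atom bridges: C7 and C5; the ring oxygen and the carbonyl carbon; C3 and C6.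

Two bonds form, the same two in both members: C4-C3 and C1-C6. Every pair of atoms bonded on the left is still bonded on the right, so what goes is double bonds. C3-C6 drops to a single bond, and so do C4-C5 and C7-C1. C5-C7 rises to a double bond.

The one change is the group on C3. The cyclopropyl member carries a three-membered carbon ring, attached through one ring carbon; the 2-pyridyl member carries a pyridine ring, attached through the ring carbon next to nitrogen. This group sits directly on an atom whose bonds change: on the left C3 is an alkene carbon, and on the right C3 is a bridge carbon bonded to the bridgehead C4 and to C6.

Structures are not part of the comparison: reactants and products are those of B3LYP-D3(BJ)/def2-SVP, and so are the harmonic frequencies; one definition serves both members: right-hand side less left-hand side, taken between the separate, relaxed molecules of the two sides; the four reaction energies are computed at B3LYP-D3(BJ)/def2-SVP for the gas phase; lower means further towards the negative; at 1.0 kcal/mol or less apart, two reaction energies are too close to call; each free energy is that of ideal gases at 1 atm and 298.15 K; a product that is one molecule has less free motion than the two reactants had, and only the free energy counts that loss of entropy.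

Taken in electronic energy, the reaction energy is -25.6 kcal/mol in the cyclopropyl member's case and -24.3 kcal/mol in the 2-pyridyl member's: a difference of 1.3 kcal/mol, and the cyclopropyl member lies lower.

The cyclopropyl member's reaction energy in free energy amounts to -7.0 kcal/mol, the 2-pyridyl member's to -6.1 kcal/mol: too close to call, the difference being 0.9 kcal/mol.

The difference, the 2-pyridyl member's reaction energy less the cyclopropyl member's, is what a formal exchange would cost or give: the 2-pyridyl member's reaction forwards together with the cyclopropyl member's backwards.

From electronic energy to free energy, +18.6 kcal/mol is the shift of the cyclopropyl member's reaction energy and +18.2 kcal/mol that of the 2-pyridyl member's; that takes the difference from +1.3 kcal/mol to +0.9 kcal/mol: a change of 0.4 kcal/mol.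

The count for this class covers 178 pairs built from 125 reactions: a pair's difference changes by a median of 0.3 kcal/mol, against 18.7 kcal/mol for a reaction energy alone, both as sizes; in eight pairs out of ten the change is 0.7 kcal/mol or less; ranking is possible in electronic energy for 124 pairs: in free energy the ranking comes out the same in 109, opposite in none, too close to call in 15; that count includes this pair.

If a further pair from the class is to be judged, carry the difference in electronic energy over unchanged; eight times out of ten the difference in free energy lies within 0.7 kcal/mol of that; of the 124 ranked pairs the ranking survives in 109; one reaction energy alone shifts by 18.7 kcal/mol in the median, at least double the 0.3 kcal/mol of a difference; whether the harmonic treatment is right in itself, these counts do not say.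

Held against that rule, this pair's difference changes by 0.4 kcal/mol, within the rule's 0.7 kcal/mol; the cyclopropyl member lies lower in electronic energy, while in free energy no lower member can be named.

How often such an estimate holds was counted on some computed cases of the class; for further cases it may hold less often.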